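`CCC(=O)[C:8]1=[CH:6][O:3][C:9]1(C)C>>CCC(=O)[C:8]([CH:6]=[O:3])=[C:9](C)C`

`C[C:9]1(C)[O:3][CH:6]=[C:8]1Oc1ccccc1>>C[C:9](C)=[C:8](Oc1ccccc1)[CH:6]=[O:3]`

Read from left to right, both reactions drawn here are of one class: each is a four-electron ring opening of a 2H-oxete.

The two reactions differ at one place, the group on C8: a propanoyl group in the propanoyl member and a phenoxy group in the phenoxy member. The propanoyl group is joined to C8 through its carbonyl carbon, the phenoxy group through its oxygen atom. Each reactant is a four-membered ring of one oxygen and three carbons, with one carbon-carbon double bond in it. Going round the ring, O3 is bonded to C6, which carries a hydrogen; C6 is double-bonded to C8; C8 is bonded to C9; and C9, which carries two methyl groups, is bonded to O3. In both members the one bond that breaks is O3-C9, and no new bond forms between separate atoms. O3-C6 rises to a double bond, C8-C9 rises to a double bond, and C6-C8 drops to a single bond. The changed group sits on neither end of O3-C9: its atom C8 stands next to C9. Each product is an open chain in which C6 and O3 make up an aldehyde group on C8, and C8 is double-bonded to C9, which keeps its two methyl groups.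

Each structure is the one optimised at B3LYP-D3(BJ)/def2-SVP, whatever the level of its energy; either member's barrier starts from the reactant at its lowest located minimum; gaps of 1.0 kcal/mol or less are left uncalled; all barriers here are electronic energies in the gas phase.

At M06-2X/def2-TZVP one finds a barrier of 26.1 kcal/mol for the propanoyl member and of 31.4 kcal/mol for the phenoxy member; between the two lies a gap of 5.3 kcal/mol, the propanoyl member being the lower.

The propanoyl member comes to a barrier of 23.5 kcal/mol at ωB97M-V/def2-TZVP, the phenoxy member to one of 28.5 kcal/mol; the propanoyl member's is the lower by 5.0 kcal/mol.

Between M06-2X/def2-TZVP and ωB97M-V/def2-TZVP the two barriers move by -2.6 kcal/mol (the propanoyl member) and -2.9 kcal/mol (the phenoxy member); the gap, the phenoxy member's barrier less the propanoyl member's, goes from +5.3 kcal/mol to +5.0 kcal/mol: a move of 0.3 kcal/mol.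

With 368 pairs of 264 reactions of this class counted, the sizes of the moves have these medians: 2.6 kcal/mol for a barrier, 0.2 kcal/mol for a gap; for eight of ten gaps the move is 0.4 kcal/mol or less; of the 296 pairs whose gap is called at M06-2X/def2-TZVP, the order is kept at ωB97M-V/def2-TZVP by 288, turned round by none and too close to call for 8; this pair is one of those counted.

With a further pair of the class in view, the estimate of the gap at ωB97M-V/def2-TZVP is the gap at M06-2X/def2-TZVP, to within 0.4 kcal/mol in eight cases of ten; a barrier by itself moves by 2.6 kcal/mol in the median, at least twice as far as a gap (0.2 kcal/mol); the 0.4 kcal/mol comes from the spread of the gaps' moves and holds nothing of the error of either level.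

Here the gap moves by 0.3 kcal/mol and so lies within the 0.4 kcal/mol that eight of ten keep; the pair's order holds: the propanoyl member has the lower barrier at M06-2X/def2-TZVP and at ωB97M-V/def2-TZVP.

How often such an estimate holds was counted on some computed cases of the class; for further cases it may hold less often.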